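`CO[C:9]1=[CH:1][CH:6]=[CH:8][CH2:10][S:3](=O)(=O)[CH2:7]1`

Sulfur S3 carries two oxygens and sits in a seven-membered ring between two methylene carbons, C7 and C10. C7 is joined to C9, and C9 bears the methoxy group and a double bond to C1. C10 is joined to C8, which has a double bond to C6. So the methoxy group stands one carbon away from C7, and no such group stands near C10.

The step as drawn is `CO[C:9]1=[CH:1][CH:6]=[CH:8][CH2:10][S:3](=O)(=O)[CH2:7]1>>CO[C:9](/[CH:1]=[CH:6]\[CH:8]=[CH2:10])=[CH2:7].O=[S:3]=O`. Both C10-S3 and C7-S3 break, and sulfur leaves with its two oxygens. In the open chain as drawn, C9-C7, C6-C1 and C10-C8 are double bonds, while C1-C9 and C8-C6 are single bonds.

The step drawn here, read from left to right, is a cheletropic loss of sulfur dioxide from a 2,7-dihydrothiepine 1,1-dioxide to a hexa-1,3,5-triene whose middle double bond is cis along the chain.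

The forecaster reasoned that the new double bond between C7 and C9 would be an enol ether stabilised by the oxygen lone pair. The C10-S3 side should get no such help, so C7-S3 was expected to run ahead of C10-S3. One would still expect a single transition state between the two cleavages, with the bonds changing in one stage. The forecaster reasoned that the carbon-sulfur bonds would have to stretch before the triene conjugation and the loss of sulfur dioxide paid back, and it concluded that the transition state would lie midway. Ring size, methoxy group and driving force should all keep the barrier lower than in smaller rings.

Now for the calculation. Energies are given in electronic energy at B3LYP-D3(BJ)/def2-SVP in the gas phase, unless something else is named, and a barrier is counted from the minimum at the reactant end of the path. By bond order is meant the Wiberg bond order in the IAO basis, by charge the IAO charge. The atoms to watch along the path are S3, C7 and C10. At 3% of the stretch of the path in which the bonds change the electronic energy at B3LYP-D3(BJ)/def2-SVP in the gas phase is 3.9 kcal/mol above the minimum at the reactant end of the path, with C10-S3 at 1.96 Å (bond order 0.65), C7-S3 at 1.85 Å (0.71).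

Where does the transition state lie? The transition state lies at 52% of the stretch of the path in which the bonds change. C10-S3 and C7-S3 are the bonds to look at there: at 52% of the stretch of the path in which the bonds change the electronic energy at B3LYP-D3(BJ)/def2-SVP in the gas phase is 15.5 kcal/mol above the minimum at the reactant end of the path, with C10-S3 at 2.50 Å (bond order 0.21), C7-S3 at 2.08 Å (0.47). The point at 52% of that stretch is not the path's end: its energy stands 7.9 kcal/mol above the minimum at the product end of the path. The calculation gives a reaction energy of 7.6 kcal/mol in electronic energy between the minima at the two ends of the path at B3LYP-D3(BJ)/def2-SVP in the gas phase.

Do the two bonds to sulfur break together or one after the other? The blind forecast that C7-S3 would change before C10-S3 along the path does not hold: along the path C10-S3 changes before C7-S3. C10-S3 reaches half of its change at 36% of the stretch of the path in which the bonds change, and C7-S3 reaches half of its change at 58% of that stretch. At the transition state, C7-S3 is less advanced than C10-S3. The blind forecast that the transition state would be central holds: the two breaking bonds have made 56% of their change in bond order at the transition state, on average: by that measure (under 40% early, over 60% late) it is central; where it lies on the way, in per cent of the stretch, is another measure. As for the shape of the path, the blind forecast that the path would run in one stage holds: along the path the bonds change in one stage.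

What remains for a chemist planning this step is the height of the climb. The climb comes out as a 31.1 kcal/mol barrier in electronic energy above the minimum at the reactant end of the path at ωB97M-V/def2-TZVP//B3LYP-D3(BJ)/def2-SVP in the gas phase. The path itself has a 15.5 kcal/mol barrier in electronic energy above the minimum at the reactant end of the path at B3LYP-D3(BJ)/def2-SVP in the gas phase. The blind forecast of 27.0 kcal/mol for the barrier in electronic energy above the minimum at the reactant end of the path at B3LYP-D3(BJ)/def2-SVP in the gas phase lies 11.5 kcal/mol over the calculated value. With the geometries unchanged, a better level, ωB97M-V/def2-TZVP, gives this step a reaction energy of +18.4 kcal/mol.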